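`N#C/[CH:7]=[CH:8]/[CH:4]=[CH2:3].O=[N+]([O-])[CH:1]=[CH2:2]>>N#C[C@@H:7]1[CH:8]=[CH:4][CH2:3][C@@H:1]([N+](=O)[O-])[CH2:2]1`

`CC(=O)O/[CH:7]=[CH:8]/[CH:4]=[CH2:3].O=[N+]([O-])[CH:1]=[CH2:2]>>CC(=O)O[C@H:7]1[CH:8]=[CH:4][CH2:3][C@H:1]([N+](=O)[O-])[CH2:2]1`

The two reactions shown share their class: either one, taken from left to right as drawn, is a Diels-Alder reaction.

Same in both reactions: the nitro partner `[CH2:2]=[CH:1][N+](=O)[O-]`, with the nitro group on C1 and a double bond C1-C2, and the four-carbon chain C3, C4, C8, C7 of the diene, drawn with double bonds at C3-C4 and C8-C7. Left-hand side of each reaction: these two separate molecules. Right-hand side: one molecule with a ring of six carbons, running C1, C2, C7, C8, C4, C3 around it. For both members, C3-C1 forms and C7-C2 forms, and these two new bonds close the ring. C1-C2 drops to a single bond, C3-C4 drops to a single bond, C8-C7 drops to a single bond, and C4-C8 rises to a double bond. The changed group is the one on C7: the cyano member has a cyano group there, joined through its carbon, and the acetoxy member has an acetoxy group, joined through its oxygen. On the left-hand side it sits on the end carbon of the diene, an atom whose bonds change. On the right-hand side it sits on the same atom, now a ring carbon holding the new C7-C2 bond, with C2 between C7 and the nitro-bearing C1.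

Reaction energies are ranked with their signs, the more negative being the lower, and not ranked at 1.0 kcal/mol or less apart; both reaction energies are defined alike: the difference between the separate, relaxed molecules of the two sides, with the left-hand side subtracted; the reaction energies compared are electronic ones, for the gas phase; at neither level is a structure relaxed again: reactants and products stand as optimised at B3LYP-D3(BJ)/def2-SVP.

At B3LYP-D3(BJ)/def2-SVP the reaction energy of the cyano member is -45.1 kcal/mol and that of the acetoxy member -49.1 kcal/mol: the acetoxy member is lower in reaction energy by 4.0 kcal/mol.

For the reaction energy at B3LYP-D3(BJ)/def2-TZVP the calculation returns -36.9 kcal/mol for the cyano member and -42.0 kcal/mol for the acetoxy member: the acetoxy member is lower in reaction energy by 5.1 kcal/mol.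

The acetoxy member's reaction energy less the cyano member's equals the energy of an exchange on paper, in which the acetoxy member's reaction runs forwards and the cyano member's backwards.

The cyano member's reaction energy shifts by +8.2 kcal/mol between B3LYP-D3(BJ)/def2-SVP and B3LYP-D3(BJ)/def2-TZVP; the acetoxy member's shifts by +7.1 kcal/mol: the difference goes from -4.0 kcal/mol to -5.1 kcal/mol, a change of 1.1 kcal/mol.

In this class, where 3,580 pairs of 3,825 reactions are counted, signs aside, the median is 7.7 kcal/mol for a reaction energy's shift and 0.4 kcal/mol for a difference's change, and 0.9 kcal/mol bounds the change in eight pairs out of ten; of 2,304 pairs with a lower member at B3LYP-D3(BJ)/def2-SVP, that member is still the lower at B3LYP-D3(BJ)/def2-TZVP in 2,049, the other one in 27, and the call is too close in 228; this pair was itself counted.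

For one more pair from the class, the difference at B3LYP-D3(BJ)/def2-TZVP can be put equal to the one at B3LYP-D3(BJ)/def2-SVP, a rule that is off by 0.9 kcal/mol or less eight times out of ten; the lower member stays the lower in 2,049 of 2,304 pairs that can be ranked; single reaction energies are shifted at least twice as much, 7.7 kcal/mol against 0.4 kcal/mol in the median; whether either level is right in itself, these counts do not say.

Held against that rule, this pair's difference changes by 1.1 kcal/mol, outside the rule's 0.9 kcal/mol; the ranking is the same both times: the acetoxy member lies lower at B3LYP-D3(BJ)/def2-SVP and at B3LYP-D3(BJ)/def2-TZVP.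

How often such an estimate holds was counted on some computed cases of the class; for further cases it may hold less often.

With the geometries unchanged, a better level, ωB97M-V/def2-TZVP, gives reaction energies of -47.2 kcal/mol for the cyano member and -51.2 kcal/mol for the acetoxy member.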